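Notes to self on `C/[C:6](N)=[C:9](/N)[C:2](O)=[O:3]>>C[C:6]1(N)[O:3][C:2](O)=[C:9]1N`. Start with what sits where. In `C/[C:6](N)=[C:9](/N)[C:2](O)=[O:3]`, C6 bears a methyl group and an amino group and is double-bonded to C9. C9 bears the second amino group and the carboxylic acid carbon C2. C2 holds a hydroxyl group and the carbonyl oxygen O3. So the chain O3, C2, C9, C6 runs double, single, double as drawn.

In `C[C:6]1(N)[O:3][C:2](O)=[C:9]1N`, O3 is joined to C6, so a ring closes. The C6-O3 bond forms. C9-C6 drops to a single bond, C2-C9 rises to a double bond, and C2-O3 drops to a single bond. Nothing breaks. At the saddle point the reacting atoms form a ring of four atoms: C6, O3, C2 and C9.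

Questions to keep open while reading on. How high is the barrier for this closure at the level of the geometries? What does each other level give as a single point on those same optimised structures? How far does each stand from the geometry's own level, and which way?

Convention before any energy: the level is B3LYP-D3(BJ)/def2-SVP in the gas phase and the energies are given in electronic energy, unless something else is named; a barrier is counted from the minimum at the reactant end of the path.

For the climb from the reactant-side minimum to the saddle point, the barrier in electronic energy above the minimum at the reactant end of the path in the gas phase, always with the saddle point and the minima on both sides as optimised at B3LYP-D3(BJ)/def2-SVP, comes to 50.3 kcal/mol at B3LYP-D3(BJ)/def2-SVP, 49.7 kcal/mol at B3LYP/def2-SVP, 48.0 kcal/mol at M06-2X/def2-TZVP and 46.0 kcal/mol at ωB97M-V/def2-TZVP.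

Now the energy between the two ends, starting with the geometry's own level, where the calculation finds a reaction energy in electronic energy between the minima at the two ends of the path at B3LYP-D3(BJ)/def2-SVP in the gas phase that comes to 49.4 kcal/mol. Leaving out the dispersion term yields a reaction energy in electronic energy between the minima at the two ends of the path at B3LYP/def2-SVP//B3LYP-D3(BJ)/def2-SVP in the gas phase that comes to 48.7 kcal/mol. The next single point has a reaction energy in electronic energy between the minima at the two ends of the path at M06-2X/def2-TZVP//B3LYP-D3(BJ)/def2-SVP in the gas phase that comes to 44.6 kcal/mol. The remaining one comes out as a reaction energy in electronic energy between the minima at the two ends of the path at ωB97M-V/def2-TZVP//B3LYP-D3(BJ)/def2-SVP in the gas phase that comes to 43.7 kcal/mol.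

Then the shifts of the barrier against the geometry's own level, same order of levels. On the dispersion term: at B3LYP-D3(BJ)/def2-SVP, in electronic energy, the D3(BJ) dispersion term moves the barrier, counted from the minimum at the reactant end of the path, by 0.6 kcal/mol, which counts as about the same. Next level: going from B3LYP-D3(BJ)/def2-SVP to M06-2X/def2-TZVP//B3LYP-D3(BJ)/def2-SVP, in electronic energy in the gas phase, lowers the barrier, counted from the minimum at the reactant end of the path, by 2.4 kcal/mol. And the remaining level: going from B3LYP-D3(BJ)/def2-SVP to ωB97M-V/def2-TZVP//B3LYP-D3(BJ)/def2-SVP, in electronic energy in the gas phase, lowers the barrier, counted from the minimum at the reactant end of the path, by 4.3 kcal/mol.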